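Note to self, reading off what sits at the reacting atoms as drawn: `C[C:7](=[CH2:4])[N-:9][N+:6]#[C:3]c1cccc(Cl)c1>>C[C:7]1=[N:9][N:6]=[C:3](c2cccc(Cl)c2)[CH2:4]1`. The step drawn here, read from left to right, is a 1,5-electrocyclisation of an N-vinyl nitrile imine. On the left stands one open-chain molecule with a formal plus on N6 and a formal minus on N9. C3 is the carbon end of the nitrile imine and carries a chlorophenyl ring, with the chlorine meta to the ring carbon bonded to C3. N6 lies between C3 and N9. N9 is bonded to C7, and C7 bears a methyl group and a double bond to C4, a methylene end with two hydrogens. On the right stands a neutral five-membered ring with two adjacent nitrogens and no formal charges. Both sides hold the same atoms: one molecule in, one molecule out. The new bond is C3-C4, between the carbon bearing the aryl ring and the methylene end, and it closes the ring. No bond is gone as drawn. C7-C4 drops to a single bond. N9-C7 rises to a double bond. C3-N6, triple on the left, is a double bond on the right. C4, a methylene end on the left, is on the right a ring methylene between C3 and C7. Reaction energies are differences between the reactant and the product, each at its lowest located minimum; the comparison is of electronic energies in the gas phase; only the level of the energy changes: the geometries are those of B3LYP-D3(BJ)/def2-SVP. The reaction energy of this step is -40.9 kcal/mol at B3LYP-D3(BJ)/def2-SVP, -52.4 kcal/mol at ωB97M-V/def2-TZVP: a shift of -11.5 kcal/mol. Within the class, over 133 counted steps, the median shift is -11.2 kcal/mol and eight of ten fall between -12.4 kcal/mol and -10.3 kcal/mol; this step is among those counted and lies inside that span. For a further step of this class, the reaction energy at ωB97M-V/def2-TZVP is estimated as the one at B3LYP-D3(BJ)/def2-SVP less 11.2 kcal/mol, allowing 1.2 kcal/mol, as far as that span reaches from the median; the margin tells how well the one level can stand in for the other in this class, not how accurate either is. For this step the rule yields -40.9 kcal/mol less 11.2 kcal/mol, that is -52.1 kcal/mol; the value computed at ωB97M-V/def2-TZVP is -52.4 kcal/mol; 0.3 kcal/mol apart, inside the margin.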